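Look at the groups around the reacting atoms, and start from the reaction as drawn: `CC(C)[C:7]#[N+:9][O-:8].c1coc([C:2]#[N:5])n1>>CC(C)[c:7]1[n:9][o:8][c:2](-c2ncco2)[n:5]1`. The step drawn here, read from left to right, is a 1,3-dipolar cycloaddition of a nitrile oxide to a cyano group.

What sits on the carbon of the nitrile oxide? C7 carries an isopropyl group and is triply bonded to N9, which bears the formal positive charge; N9 also holds O8, which bears the formal negative charge. And on the other molecule? The cyano group, with C2 triply bonded to N5, sits on an oxazole ring, at the ring carbon that stands between the ring oxygen and the ring nitrogen.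

Which bonds do you have to draw? Two bonds form: C7-N5 joins the carbon of the nitrile oxide to the cyano nitrogen, and O8-C2 joins its oxygen to the cyano carbon. C7-N9 and N5-C2, both triple in the reactants, are double in a Kekulé drawing of the product. What is new there? A five-membered ring of C7, N9, O8, C2 and N5 with no formal charges, in which C7 bears the isopropyl group and C2 bears the oxazole ring.

Geometries from B3LYP-D3(BJ)/def2-SVP; on them electronic energies in the gas phase, barriers from the separated molecules. This step's barrier reads 8.7 kcal/mol at B3LYP-D3(BJ)/def2-SVP and 11.2 kcal/mol at B3LYP-D3(BJ)/def2-TZVP, a move by +2.5 kcal/mol. The moves of 67 steps computed alike in its class have the median +2.6 kcal/mol; the middle eight tenths reach from +1.9 kcal/mol to +3.4 kcal/mol: this step lies inside that span. A next step of this class computed alike: its barrier at B3LYP-D3(BJ)/def2-SVP plus the class's median, give or take 0.8 kcal/mol, is what to expect at B3LYP-D3(BJ)/def2-TZVP: it held in eight of ten or more of these steps. For this step the sum of 8.7 kcal/mol and the median is 11.3 kcal/mol; the barrier at B3LYP-D3(BJ)/def2-TZVP is 11.2 kcal/mol, 0.1 kcal/mol away, within the allowance; without the median the distance is 2.5 kcal/mol. This step is not among the 67 steps counted.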